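What sits around the reacting atoms? In the reactant `[H]/[N:6]=[C:9](\N)O[CH2:3][C:5](=O)O` the carbon C9 carries three heteroatoms: the imine nitrogen N6, an amino nitrogen and the ether oxygen. That oxygen is bonded to the methylene carbon C3, and C3 is bonded to the carboxyl carbon C5.

What do the two channels share? In both, C3-C5 breaks and C3-C9 forms, so a three-membered ring of C3, C9 and the ether oxygen closes. In both, the reacting atoms make a ring of four atoms at the saddle point.

Where do they part? The question is which nitrogen receives C5. In channel 1, `[H]/[N:6]=[C:9](\N)O[CH2:3][C:5](=O)O>>N[C:9]1([NH:6][C:5](=O)O)O[CH2:3]1`, the bond C5-N6 forms and C9-N6 drops to a single bond; the product is one molecule, `NC1(NC(=O)O)CO1`. In channel 2, `[H]/N=[C:9](/O[CH2:3][C:5](=O)O)[NH2:2]>>[H]/N=[C:9]1/O[CH2:3]1.O=[C:5](O)[NH2:2]`, the amino nitrogen bears the label N2. There C5-N2 forms and C9-N2 breaks, which gives two molecules, `[H]/N=C1\CO1` and `NC(=O)O`.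

What would one expect from the drawings alone? The forecaster reasoned that the imine nitrogen would help the carboxyl carbon to leave the methylene carbon in channel 1. It reasoned that the unit of carbon and two nitrogens would stay in one piece there. For channel 2 the forecaster argued that a partly double carbon-nitrogen bond would have to be given up as well. It thought that the small ring with a double bond outside it should cost more than the saturated one. The forecaster expected that channel 1 would have the lower barrier, with a gap between the two.

How far have the bonds come at each saddle point? A word on the measures: the bond orders are of Wiberg's kind, in the IAO basis and the charges are IAO charges, at B3LYP-D3(BJ)/def2-SVP on the data set's geometries. For channel 1 the calculation finds that the three forming and breaking bonds have made 63% of their change in bond order on average at the transition state of channel 1, and the transition state of channel 1 is late. Among its bonds, at the transition state of channel 1, C5-N6 is further along than C3-C9, and at the transition state of channel 1, C3-C5 is further along than C3-C9.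

For channel 2 the calculation finds that the four forming and breaking bonds have made 59% of their change in bond order on average at the transition state of channel 2, and the transition state of channel 2 is central. On the ring closure and the bond given up at C9: C9-N2 and C3-C9 are about equally far along at the transition state of channel 2. Against the transfer of the carboxyl carbon, at the transition state of channel 2, C3-C9 is less advanced than C5-N2, and at the transition state of channel 2, C3-C5 is further along than C9-N2.

How evenly do the bonds change in each? The calculation gives that the synchronicity at the transition state of channel 1, 0.76, is smaller than that at the transition state of channel 2, 0.82.

How high are the barriers? On the convention: unless something else is named, an energy here is an electronic energy at B3LYP-D3/TZVP in the gas phase, and a barrier is counted from the reactant as the data set optimised it on its own. The energies are the RGD1 data set's own, at B3LYP-D3/TZVP; the set assigned each saddle point to its reaction with a trained classifier and reports no path followed from any of them at a DFT level; bond orders and charges are ours, at B3LYP-D3(BJ)/def2-SVP on the data set's geometries. On which channel has which barrier: the blind forecast that channel 1 would have the lower barrier holds: the barrier in electronic energy at B3LYP-D3/TZVP in the gas phase (above the reactant as the data set optimised it on its own) on channel 1, 71.3 kcal/mol, is lower than that on channel 2, 98.6 kcal/mol. The calculation gives that the barrier in electronic energy at B3LYP-D3/TZVP in the gas phase (above the reactant as the data set optimised it on its own) of channel 2 lies 27.3 kcal/mol above that of channel 1, and channel 1 is favoured over channel 2, of the channels that the data set holds from this reactant. On the size of the gap: the blind forecast of 9.0 kcal/mol for the gap by which channel 1 would lie below the other, both barriers taken in electronic energy at B3LYP-D3/TZVP in the gas phase (above the reactant as the data set optimised it on its own), came out 18.3 kcal/mol too small.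

What do the product sides cost? By the calculation, the reaction energy in electronic energy at B3LYP-D3/TZVP in the gas phase (between the molecules of the two sides, each as the data set optimised it on its own) on channel 2, 40.1 kcal/mol, is higher than that on channel 1, 14.0 kcal/mol.

What do the charges at the two saddle points say? By the calculation, the two channels are about the same in the charge on C3 and the charge on C5, all at the transition state. The nitrogen that takes up C5 carries a charge of -0.38 e on N6 at the transition state of channel 1, against a charge of -0.32 e on N2 at the transition state of channel 2. Does the charge on C9 go along with the barrier?

In this pair the lower barrier in electronic energy at B3LYP-D3/TZVP in the gas phase goes with the more positive charge on C9 at the transition state.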